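The structure is `CC1=C[C@@H](C)Nc2c([C:3]([NH:4][c:1]3c(C)ccc[c:2]3C)=[O:6])c(Nc3ccccc3)nn21`. From the methyl group at its far end, the path enters a six-membered ring with a second methyl group and a ring amino group; this ring shares a carbon and a nitrogen with a pyrazole. The pyrazole bears an anilino group and, on the adjacent carbon, the carbonyl carbon C3, which holds O6. C3 is bonded to N4, and N4 carries H4 and the aryl carbon C1, whose ring has a methyl group on each ortho position. The moving part is C3-N4. What happens here is a rotation about the bond from carbon to nitrogen in an N-aryl amide. The calculation behind the figures below is specific to this motion. OrbMol v2 (a neural network potential) yielded the coordinates and energies.

The forecaster took the start for the ordinary arrangement of a secondary amide, with the aryl carbon on the oxygen side and the amide hydrogen pointing toward the crowded heterocycle. The ortho methyl groups were judged to hold the xylyl ring roughly perpendicular to the amide plane, leaving the amide resonance stronger than in a flat anilide. Against this, the forecaster reasoned that the electron-rich aminopyrazole pushed density into the carbonyl, weakening the demand on the nitrogen and lowering the barrier somewhat compared with a simple alkyl amide. Hydrogen bonds to the oxygen from neighbouring amino hydrogens were thought likely to persist if the heterocycle stayed coplanar with the carbonyl, adding little to the barrier. At the saddle point, the forecaster pictured the nitrogen lone pair lying in the carbonyl plane, the nitrogen pyramidalised and the resonance lost. Strain from the aryl group passing the ring side was counted as well, though the perpendicular ring was thought to relieve some of it. The axis was foreseen to stretch from a partial double bond to almost a single bond.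

The potential mimics ωB97M-V/def2-TZVPD. C1 and H4 trade places: C1 is on the side of O6 in the first minimum, H4 in the second minimum. Counting starts at the first minimum, with gas-phase electronic energy. The rotation requires a climb of 9.0 kcal/mol to the saddle point. The path began from a single initial conformer. For the barrier the guess came to 17.5 kcal/mol, 8.5 kcal/mol too high. End minus start comes to 0.4 kcal/mol, and the two count as level. C3-N4 moves from 1.38 Å through 1.45 Å in the transition state to 1.38 Å. For the axis at the transition state the forecast came to 1.44 Å, 0.01 Å too short. C3-O6 goes from 1.23 Å in the first minimum to 1.22 Å at the saddle and to 1.23 Å in the second minimum. In the first minimum the torsion O6-C3-N4-H4 is about 155°, at the transition state 48°, in the second minimum about 5°. The torsion angle O6-C3-N4-C1 reads -77° in the transition structure, against about 5° in the first minimum and about -155° in the second minimum. At the transition state C1 and H4 straddle the carbonyl plane and lean toward O6. The sum of the three bond angles at N4 reads about 335° at the transition state, against 352° in the first minimum and 357° in the second minimum. The departure from flat about N4-C1 moves from about 70° in the first minimum to about 35° at the transition state and to about 45° in the second minimum, and a turn about N4-C1 comes with the motion. Just one of the two ways over the top was computed.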